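The azide `N#CC[N:1]=[N+:8]=[N-:3]` is a chain of three nitrogens, with N8 in the middle carrying the formal positive charge and N3 at the end carrying the formal negative charge. N1 bears a cyanomethyl group, and N3 bears no group at all. The alkene `[CH2:4]=[CH:6]CC(C)C` has an isobutyl chain on C6, while C4 is a bare methylene end. Two pairings of these ends are open. One, written `N#CC[N:1]=[N+:8]=[N-:3].CC(C)C[CH:6]=[CH2:4]>>CC(C)C[C@@H:6]1[N:3]=[N:8][N:1](CC#N)[CH2:4]1`, forms N1-C4 and N3-C6 and gives `CC(C)C[C@H]1CN(CC#N)N=N1`, with the substituted carbon at the terminal nitrogen. The other, written `N#CC[N:1]=[N+:8]=[N-:3].CC(C)C[CH:6]=[CH2:4]>>CC(C)C[C@H:6]1[N:1](CC#N)[N:8]=[N:3][CH2:4]1`, forms N1-C6 and N3-C4 and gives `CC(C)C[C@@H:6]1[CH2:4][N:3]=[N:8][N:1]1CC#N`, with the substituted carbon at the substituted nitrogen. In both, C4-C6 drops to a single bond and N1-N8 drops to a single bond. Both products are rings of five atoms, built from the three nitrogens and the two alkene carbons.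

The forecaster reasoned that the cyanomethyl group would pull electron density out of the three nitrogens and make the azide the acceptor, with the alkene as a weak donor. It reasoned that the largest lobe of the empty azide orbital would sit on N3 and the larger lobe of the filled alkene orbital on C4. The forecaster expected that matching these lobes would make N3-C4 the bond that forms first and most strongly, with N1-C6 closing later and more loosely. The forecaster argued that the two substituted atoms, C6 and N1, would then be joined by the less developed bond, and that their branches could splay apart. The forecaster judged that the substituted carbon at substituted nitrogen path would have the lower barrier.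

Energies are given in electronic energy at ωB97M-V/def2-TZVP//B3LYP-D3(BJ)/def2-SVP in the gas phase, unless something else is named, and a barrier is counted from the separated molecules. The blind forecast that the substituted carbon at substituted nitrogen path would have the lower barrier does not hold: the barrier in electronic energy above the separated molecules at ωB97M-V/def2-TZVP//B3LYP-D3(BJ)/def2-SVP in the gas phase on the substituted carbon at terminal nitrogen path, 17.7 kcal/mol, and that on the substituted carbon at substituted nitrogen path, 17.9 kcal/mol, are about the same.

At the saddle point of each path the reacting atoms form a ring of five atoms. How far have the new bonds come there? Bond orders are Wiberg bond orders in the IAO basis and charges are IAO charges, at B3LYP-D3(BJ)/def2-SVP. Across the pair, the transition state is early in both paths. In the structure that joins C6 to N3, N1-C4 stands at 32% of its change in bond order at the transition state of the substituted carbon at terminal nitrogen path, and N3-C6 stands at 34% of its change in bond order. In the structure that joins C6 to N1, N1-C6 stands at 31% of its change in bond order at the transition state of the substituted carbon at substituted nitrogen path, and N3-C4 stands at 38% of its change in bond order.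

The alkene carbons come next. With C6 at N3, the calculation has -0.25 e on C4 at the transition state of the substituted carbon at terminal nitrogen path and -0.12 e on C6. With C6 at N1, the optimised structure has -0.29 e on C4 at the transition state of the substituted carbon at substituted nitrogen path and -0.07 e on C6. At the two ends of the azide, the two paths are about the same in the charge on N1 and the charge on N3, all at the transition state.

On the gap between the barriers, the barrier in electronic energy above the separated molecules at ωB97M-V/def2-TZVP//B3LYP-D3(BJ)/def2-SVP in the gas phase of the substituted carbon at substituted nitrogen path and that of the substituted carbon at terminal nitrogen path lie 0.2 kcal/mol apart, which counts as about the same. The substituted carbon at terminal nitrogen path and the substituted carbon at substituted nitrogen path lie too close to name a winner. The closed rings come next: the reaction energy in electronic energy between the separate, relaxed molecules of the two sides at ωB97M-V/def2-TZVP//B3LYP-D3(BJ)/def2-SVP in the gas phase on the substituted carbon at terminal nitrogen path, -35.1 kcal/mol, and that on the substituted carbon at substituted nitrogen path, -34.9 kcal/mol, are about the same. One comparison remains for the barriers: the barrier in electronic energy above the separated molecules at B3LYP-D3(BJ)/def2-SVP in the gas phase on the substituted carbon at terminal nitrogen path, 11.7 kcal/mol, and that on the substituted carbon at substituted nitrogen path, 11.5 kcal/mol, are about the same.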